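The hydroxymethyl member is `[CH2:6]=[S+:1][O-:5].C/[CH:4]=[CH:9]\CO>>C[C@H:4]1[O:5][S:1][CH2:6][C@H:9]1CO`, and the 3-pyridyl member is `[CH2:6]=[S+:1][O-:5].C/[CH:4]=[CH:9]\c1cccnc1>>C[C@H:4]1[O:5][S:1][CH2:6][C@H:9]1c1cccnc1`.

The two reactions drawn here belong to one class: read from left to right, each is a 1,3-dipolar cycloaddition of a sulfine (a thiocarbonyl oxide) to an alkene.

The single change between the two structures is the group on C9 of the alkene: a hydroxymethyl group in the hydroxymethyl member, a 3-pyridyl group in the 3-pyridyl member. The hydroxymethyl group is a methylene carrying a hydroxyl. The 3-pyridyl group is a pyridine ring, joined to C9 through a ring carbon with one carbon between it and the ring nitrogen. C9 is itself a reacting atom: it takes a new bond in the ring closure. The sulfine partner is common to both members, with C6 double-bonded to S1, a formal positive charge on S1 and a formal negative charge on O5. In each alkene, C4 carries a methyl group, and that methyl stands cis to the group on C9 across the double bond. Two bonds form: C6-C9 joins the methylene end of the sulfine to C9, and O5-C4 joins the oxygen to C4. No bond breaks outright; C6-S1 drops to a single bond and C9-C4 drops to a single bond. Each product holds a saturated ring of five atoms, running C4, O5, S1, C6, C9, with neutral sulfur and oxygen, a methyl group on C4 and the varied group on C9.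

The zero of both barriers is the separated molecules; two barriers that lie 1.0 kcal/mol or less apart count as too close to call; both levels use one set of geometries, optimised at B3LYP-D3(BJ)/def2-SVP; every barrier below is an electronic energy in the gas phase. Each member's transition state is the exo one; the endo paths are not compared here.

For the hydroxymethyl member the barrier at B3LYP-D3(BJ)/def2-SVP is 8.5 kcal/mol, for the 3-pyridyl member it is 9.3 kcal/mol; with 0.8 kcal/mol between the two, the barriers are too close to call.

At ωB97M-V/def2-TZVP, the hydroxymethyl member has a barrier of 18.1 kcal/mol and the 3-pyridyl member one of 20.3 kcal/mol: the two lie 2.2 kcal/mol apart, and the hydroxymethyl member has the lower barrier.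

The barriers move by +9.6 kcal/mol for the hydroxymethyl member and by +11.0 kcal/mol for the 3-pyridyl member between B3LYP-D3(BJ)/def2-SVP and ωB97M-V/def2-TZVP; taken as the 3-pyridyl member's barrier less the hydroxymethyl member's, the gap is +0.8 kcal/mol at B3LYP-D3(BJ)/def2-SVP and +2.2 kcal/mol at ωB97M-V/def2-TZVP, a move of 1.4 kcal/mol.

Across 450 counted pairs of 356 reactions in this class, the median size of a barrier's move is 11.6 kcal/mol, that of a gap's move 0.7 kcal/mol; 1.2 kcal/mol or less is the move of eight gaps in ten; 302 of the pairs have a gap that is called at B3LYP-D3(BJ)/def2-SVP: at ωB97M-V/def2-TZVP the order is kept in 254 of these, turned round in none and too close to call in 48; this pair is among those counted.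

Should a further pair of this class come up, take the gap at B3LYP-D3(BJ)/def2-SVP as the estimate of the gap at ωB97M-V/def2-TZVP, usually to within 1.2 kcal/mol; a barrier by itself moves by 11.6 kcal/mol in the median, at least twice as far as a gap (0.7 kcal/mol); these numbers leave aside how near either level comes to the truth.

With 1.4 kcal/mol, the move of this pair's gap lies beyond the allowance of 1.2 kcal/mol; at B3LYP-D3(BJ)/def2-SVP the two are too close to call; at ωB97M-V/def2-TZVP the hydroxymethyl member has the lower barrier.

How often such an estimate holds was counted on some computed cases of the class; for further cases it may hold less often.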